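`CC(C)(C)[C:7]1=[CH:2][C@H:10]2[C:4](C)=[CH:1][C@@H:8]1[C:3](=O)[O:5]2>>CC(C)(C)[c:7]1[cH:8][cH:1][c:4](C)[cH:10][cH:2]1.O=[C:3]=[O:5]`

`C[C:4]1=[CH:1][C@H:8]2[C:3](=O)[O:5][C@@H:10]1[CH:2]=[C:7]2c1ccccn1>>C[c:4]1[cH:1][cH:8][c:7](-c2ccccn2)[cH:2][cH:10]1.O=[C:3]=[O:5]`

One class holds both reactions shown: taken from left to right as drawn, either one is a retro-Diels-Alder loss of carbon dioxide from the bicyclic adduct of a 2-pyrone and an alkyne.

Same in both reactions: the left-hand side is one bicyclic molecule with bridgeheads C8 and C10, and three bridges run between them: C7 and C2, C1 and C4, C3 and O5. C3 carries the carbonyl oxygen, C4 a methyl group. The right-hand side is two molecules: carbon dioxide, which holds C3 and O5, and a benzene ring made of C7, C8, C1, C4, C10 and C2.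

Two bonds are gone on the right-hand side, C8-C3 and C10-O5, in both members. Between atoms that stand apart on the left, no new bond forms. O5-C3 rises to a double bond. C8-C1, C8-C7, C4-C10 and C10-C2, drawn single on the left, gain double-bond character in the benzene ring. C1-C4 and C7-C2, drawn double on the left, are ring bonds of that benzene ring on the right.

The one changed group sits on C7: a tert-butyl group in the tert-butyl member, and in the 2-pyridyl member a 2-pyridyl group, joined to C7 through the ring carbon next to the pyridine nitrogen. On the left-hand side C7 is a bridge carbon, so the group stands on an atom whose bonds change. C7 is bonded to the bridgehead C8, and C2 stands between C7 and C10. On the right-hand side the group is on C7 of the benzene ring, across the ring from C4.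

In the solvent model no structure is relaxed again: reactants and products stand as optimised in the gas phase; either member's reaction energy is a difference between the separate, relaxed molecules of the two sides: right-hand side less left-hand side; lower means further towards the negative; at 1.0 kcal/mol or less apart, two reaction energies are too close to call; the reaction energies compared are electronic ones, from the single level B3LYP-D3(BJ)/def2-SVP.

The tert-butyl member has a reaction energy of -42.2 kcal/mol in the gas phase, the 2-pyridyl member one of -44.7 kcal/mol; the two differ by 2.5 kcal/mol, with the 2-pyridyl member the lower.

The reaction energies in a conductor-like polarizable continuum model of toluene are -40.3 kcal/mol (the tert-butyl member) and -43.0 kcal/mol (the 2-pyridyl member); the two differ by 2.7 kcal/mol, with the 2-pyridyl member the lower.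

Subtracting the tert-butyl member's reaction energy from the 2-pyridyl member's gives the energy of a formal exchange: the 2-pyridyl member's reaction forwards, the tert-butyl member's backwards.

As the medium changes, the tert-butyl member's reaction energy shifts by +1.9 kcal/mol, the 2-pyridyl member's by +1.7 kcal/mol; that takes the difference from -2.5 kcal/mol to -2.7 kcal/mol: a change of 0.2 kcal/mol.

For this class the count runs over 326 pairs, which draw on 245 reactions: signs aside, the median is 1.6 kcal/mol for a reaction energy's shift and 0.1 kcal/mol for a difference's change, and 0.3 kcal/mol bounds the change in eight pairs out of ten; 247 pairs can be ranked in the gas phase, and in the conductor-like model of toluene the ranking is unchanged in 239, reversed in none and lost, as too close, in 8; this pair was itself counted.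

If a further pair from the class is to be judged, carry the difference in the gas phase over unchanged; eight times out of ten the difference in the conductor-like model of toluene lies within 0.3 kcal/mol of that; the ranking is kept in 239 of 247 ranked pairs; for a single reaction energy the median shift is 1.6 kcal/mol, two times the difference's 0.1 kcal/mol or more; what is measured is the change of medium, not the error of the continuum model.

Held against that rule, this pair's difference changes by 0.2 kcal/mol, within the rule's 0.3 kcal/mol; the 2-pyridyl member stays the lower member, in the gas phase and in the conductor-like model of toluene.

How often such an estimate holds was counted on some computed cases of the class; for further cases it may hold less often.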